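Two ester groups sit on or next to the reacting atoms of this step, and the reaction as drawn is `COC(=O)[CH2:5][CH2:4][O:7][C:3](C(F)(F)F)=[O:1]>>COC(=O)[CH:5]=[CH2:4].FC(F)(F)[C:3](=[O:7])[OH:1]`. As drawn, from left to right, this step is an ester pyrolysis (syn elimination of an acid from a carboxylic or carbonic ester).

What is the reactant? In `COC(=O)[CH2:5][CH2:4][O:7][C:3](=[O:1])C(F)(F)F` two methylene carbons, C5 and C4, link the two ester groups. C5 bears the carbonyl carbon of a methyl ester and two hydrogens, one of them H5. C4 bears two hydrogens and the oxygen O7.

What lies beyond O7? O7 is the single-bonded oxygen of the second ester and joins C4 to C3. C3 bears a trifluoromethyl group and the carbonyl oxygen O1.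

Which atoms have to reach each other? H5 stands on C5, and its new partner is O1, the carbonyl oxygen of the other ester group. The methyl ester and the trifluoromethyl group stay attached throughout, and none of their own bonds is among those that change.

Which bonds change? H5-C5 breaks and H5-O1 forms. C4-O7 breaks. C5-C4 rises to a double bond, O7-C3 rises to a double bond, and C3-O1 drops to a single bond.

What shape do the reacting atoms take at the saddle point? There C5, H5, O1, C3, O7 and C4 form a ring of six atoms, and the carbonyl group of the methyl ester is s-cis to the forming C5-C4 double bond.

What is new in the products? One is methyl acrylate, `[CH2:4]=[CH:5]C(=O)OC`, with its new carbon-carbon double bond beside the ester group. The other is trifluoroacetic acid, `[O:7]=[C:3]([OH:1])C(F)(F)F`, in which O1 now holds the former H5 and O7 is the carbonyl oxygen.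

Counted from the reactant at its lowest located minimum: electronic energies, gas phase, geometries from B3LYP-D3(BJ)/def2-SVP throughout.

Between B3LYP-D3(BJ)/def2-SVP and ωB97M-V/def2-TZVP this step's barrier moves by +3.2 kcal/mol: from 42.6 kcal/mol to 45.8 kcal/mol.

Among the 151 steps of its class computed alike the median move is +4.6 kcal/mol; between +3.5 kcal/mol and +6.4 kcal/mol lie eight of ten: this step lies under the lower end of that span.

A next step of this class computed alike: its barrier at B3LYP-D3(BJ)/def2-SVP plus the class's median, give or take 1.8 kcal/mol, is what to expect at ωB97M-V/def2-TZVP: it held in eight of ten or more of these steps.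

For this step the sum is 47.2 kcal/mol and the barrier at ωB97M-V/def2-TZVP 45.8 kcal/mol: 1.4 kcal/mol apart, within the allowance; that allowance is the span's longer side: a step can lie beyond the nearer end of the span and within the allowance; with nothing added the two barriers lie 3.2 kcal/mol apart; this step is one of the 151 steps counted.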